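Which bonds change when the ring in this molecule opens, and what is new in the product?

A good place to begin is with the groups that the drawing puts on the ring atoms: `CO[C:7]1=[CH:4][C@@H:6](F)[C:9]1=O>>CO[C:7](/[CH:4]=[CH:6]/F)=[C:9]=O`. The step drawn here, read from left to right, is an electrocyclic ring opening of a cyclobutenone to a vinylketene.

Let us take the reactant slowly. `CO[C:7]1=[CH:4][C@@H:6](F)[C:9]1=O` holds a ring of four carbon atoms, running C7, C4, C6, C9 and back to C7. C7 bears a methoxy group through its oxygen, and a double bond joins it to C4, which bears one hydrogen. C6 bears a fluorine and a hydrogen; with four different neighbours it is a stereocentre, and the drawing gives its configuration. C9 is the carbonyl carbon, and it stands between C6 and C7. So the fluorine sits on one ring atom next to the carbonyl carbon, and the methoxy group sits on the other.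

Now read across the arrow, one bond at a time. No atom enters or leaves, and one molecule gives one molecule. C9-C6 breaks: this is the ring bond between the carbonyl carbon and the fluorine-bearing carbon, and it is the one bond lost outright. No bond forms between atoms that were apart. The other three changes are changes of order among the same four carbons. C7-C4 drops to a single bond. C4-C6 rises to a double bond. C9-C7 rises to a double bond.

The product, `CO[C:7](/[CH:4]=[CH:6]/F)=[C:9]=O`, is an open chain with no ring left. Its C9 now bears two double bonds, one to C7 and one to its oxygen, while C7 keeps the methoxy group. The new double bond between C4 and C6 carries the fluorine at the end of the chain, and C6 is no longer a stereocentre.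

Both barriers count from the reactant at its lowest located minimum, at B3LYP-D3(BJ)/def2-SVP, with geometries and harmonic frequencies of that level, as an ideal gas at 298.15 K and 1 atm; in this class one molecule passes through the saddle point. From electronic to Gibbs free energy a barrier adds three changes: zero-point energy, thermal enthalpy, and entropy times minus the temperature. This reaction's barrier: 27.8 kcal/mol in electronic energy, 26.1 kcal/mol in free energy; the correction is -1.7 kcal/mol. 606 reactions of the class are counted: their median correction is -1.8 kcal/mol, and four of five run from -2.4 kcal/mol to -1.3 kcal/mol; here it lies inside that range. For a further reaction of the class: its electronic barrier less 1.8 kcal/mol, margin 0.6 kcal/mol: enough in at least four of five counted reactions. 27.8 kcal/mol less 1.8 kcal/mol leaves 26.0 kcal/mol; computed: 26.1 kcal/mol; the gap, 0.1 kcal/mol, lies inside the margin.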